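Look at the molecule as it is drawn, `O=[C:8]1[O:4][CH2:1]C[NH:5]1`. You have a five-membered ring. The carbonyl carbon C8 sits between the ring oxygen O4 and the ring nitrogen N5 and carries its own oxygen outside the ring. N5 bears the hydrogen H5. O4 is joined to the methylene carbon C1, which bears H1, and a further methylene group links C1 back to N5.

What has to happen? The whole step is `O=[C:8]1[O:4][CH2:1]C[NH:5]1>>[H][H].O=[C:8]=[N:5]C[CH:1]=[O:4]`. C1-H1 breaks, N5-H5 breaks and C8-O4 breaks, while the new bond H5-H1 forms. C1-O4 rises to a double bond, and C8-N5 rises to a double bond too. The products are dihydrogen, `[H][H]`, and an open chain, `O=[C:8]=[N:5]C[CH:1]=[O:4]`, with an isocyanate group at one end and an aldehyde group at the other. The reacting atoms H1, C1, O4, C8, N5 and H5 form a ring of six atoms at the transition state.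

What would one expect from the structures alone? The forecaster reasoned that two strong bonds to hydrogen must be given up and that the new hydrogen molecule would repay them only in part. It thought that a stable ring would be traded for costlier groups, so a costly climb was expected. The forecaster argued that such a step should have a late transition state. It judged C1-H1 to be the weakest of the breaking bonds, so C1-H1 should change before H5-H1. The forecaster pictured N5-H5 and C8-O4 as bonds that would give way afterward. The path would then run in two stages, the forecaster concluded, with hydrogen transfer expected to precede ring opening.

Now walk along the computed path. Two conventions come at the start: energies are given in electronic energy at B3LYP-D3(BJ)/def2-SVP in the gas phase, unless something else is named, and a barrier is counted from the minimum at the reactant end of the path, and bond orders are Wiberg bond orders in the IAO basis.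

Where do the two hydrogens stand on the way up? Watch the gap between H5 and H1 and the two bonds that tie them to the ring: 24% into the stretch of the path in which the bonds change, the electronic energy at B3LYP-D3(BJ)/def2-SVP in the gas phase stands at 76.3 kcal/mol above the minimum at the reactant end of the path; H5-H1 is 1.26 Å long (bond order 0.15), C1-H1 is 1.39 Å long (0.71), C8-O4 is 1.63 Å long (0.71), N5-H5 is 1.26 Å long (0.67).

How high is the top? The calculation finds a 90.8 kcal/mol barrier in electronic energy above the minimum at the reactant end of the path at B3LYP-D3(BJ)/def2-SVP in the gas phase. On the same geometries, a second method yields a 94.7 kcal/mol barrier in electronic energy above the minimum at the reactant end of the path at ωB97M-V/def2-TZVP//B3LYP-D3(BJ)/def2-SVP in the gas phase. As to the height, the blind forecast of 70.0 kcal/mol for the barrier in electronic energy above the minimum at the reactant end of the path at B3LYP-D3(BJ)/def2-SVP in the gas phase was 20.8 kcal/mol too low.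

Where on the path is that top? The transition state comes at 38% of the stretch of the path in which the bonds change. The blind forecast that the transition state would be late does not hold: judged by how far the bond changes have come, the transition state is central.

Do the two bonds to hydrogen go their own ways? On this point, along the path N5-H5 and C1-H1 change together. Turning to the sequence of C1-H1 and H5-H1: the blind forecast that C1-H1 would change before H5-H1 along the path has the numbers leaning its way: they put C1-H1 ahead, though not by enough on every measure for a firm call.

Next look at the far side of the top. Keep your eye on the ring bond C8-O4 beside the hydrogen pair: 74% into the stretch of the path in which the bonds change, the electronic energy at B3LYP-D3(BJ)/def2-SVP in the gas phase stands at 68.8 kcal/mol above the minimum at the reactant end of the path; H5-H1 is 0.75 Å long (bond order 0.92), C1-H1 is 2.14 Å long (0.04), C8-O4 is 1.84 Å long (0.30), N5-H5 is 2.02 Å long (0.04).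

How many stages does the path have? For its shape, the blind forecast that the path would run in two stages does not hold: the path has a single stage.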